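Take the step as drawn, `c1ccc([C:5]#[N+:3][S-:7])cc1.CS[C:6](C)=[CH2:2]>>CS[C@:6]1(C)[C:5](c2ccccc2)=[N:3][S:7][CH2:2]1`: two bonds have to form, C5-C6 and S7-C2. C5-N3 is drawn triple in the nitrile sulfide and double in the ring, and C6-C2 drops to a single bond.

As drawn, from left to right, this step is a 1,3-dipolar cycloaddition of a nitrile sulfide to an alkene.

Trust nothing in that line until the atoms have been checked one at a time. In the nitrile sulfide, C5 carries the phenyl ring and is joined to N3. N3 bears the formal plus charge and is joined to S7, which bears the formal minus charge. In the alkene, C6 carries a methyl group and a methylsulfanyl group and no hydrogen, while C2 is the methylene end with its two hydrogens.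

The product as drawn holds a five-membered ring. Walk around that ring and the atoms come as C5, N3, S7, C2, C6, then back to C5. The formal charges on N3 and S7 are gone from the drawing. C6 ends up with four bonds to carbon and sulfur: its methyl group, its methylsulfanyl group, C5 and C2. The phenyl ring stays on C5.

A drawing carries no energies, so everything from here on has to come from the calculation. What follows is electronic energy at B3LYP-D3(BJ)/def2-SVP in the gas phase, with each barrier counted from the complex of the two partners, wherever nothing else is named. Bond orders are Wiberg bond orders in the IAO basis.

Take the pairs C5 and C6, and S7 and C2. How far apart do they stand, and at what energy?

Once 26% of the stretch of the path in which the bonds change lies behind, the electronic energy at B3LYP-D3(BJ)/def2-SVP in the gas phase has come to 18.0 kcal/mol above the complex of the two partners; C5-C6 measures 2.44 Å (bond order 0.16), S7-C2 measures 2.68 Å (0.19).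

Where, then, does the transition state lie? 39% of the stretch of the path in which the bonds change lies before the transition state.

How high does that transition state stand, checked at two levels? The calculation gives a barrier of 19.7 kcal/mol at B3LYP-D3(BJ)/def2-SVP in the gas phase, in electronic energy, above the complex of the two partners, with a barrier of 22.8 kcal/mol at ωB97M-V/def2-TZVP//B3LYP-D3(BJ)/def2-SVP in the gas phase, in electronic energy, above the complex of the two partners beside it.

How far have the bond changes come at that transition state? Judged by how far the bond changes have come at the transition state, 32% on average (under 40% early, over 60% late), the transition state is early; the per cent of the stretch says where it lies on the way, which is another measure. The path runs in one stage.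

Back to C5 and C6, and to S7 and C2: what do those distances and bond orders say further along?

Once 75% of the stretch of the path in which the bonds change lies behind, the electronic energy at B3LYP-D3(BJ)/def2-SVP in the gas phase has come to 1.7 kcal/mol above the complex of the two partners; C5-C6 measures 1.82 Å (bond order 0.78), S7-C2 measures 2.31 Å (0.78).

At 75% of that stretch the path is not yet at its end: the energy there lies 32.0 kcal/mol above the minimum at the product end of the path. The path as a whole carries a -30.3 kcal/mol reaction energy at B3LYP-D3(BJ)/def2-SVP in the gas phase, in electronic energy, between the minima at the two ends of the path. On the same geometries the more reliable ωB97M-V/def2-TZVP gives this step a reaction energy of -39.0 kcal/mol.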